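`C1C[C:4](=[CH2:6])[C:9](=[CH2:3])C1.c1coc([CH:8]=[S:2])n1`

Six reacting atoms make up the ring in which the bonds change: C3, C9, C4 and C6 of `C1C[C:4](=[CH2:6])[C:9](=[CH2:3])C1`, with C8 and S2 of `c1coc([CH:8]=[S:2])n1`. The step as drawn is `C1C[C:4](=[CH2:6])[C:9](=[CH2:3])C1.c1coc([CH:8]=[S:2])n1>>c1coc([C@@H:8]2[CH2:6][C:4]3=[C:9](CCC3)[CH2:3][S:2]2)n1`. Read the labels. C6-C8 forms and C3-S2 forms, closing a new ring on the two methylene ends of the diene. C8-S2 drops to a single bond. C6-C4 and C9-C3 drop to single bonds, and C4-C9 rises to a double bond. The five-membered ring on C8, with its oxygen and nitrogen, stays as drawn.

That much comes from the drawing alone, and it applies to both paths. The same bonds change on each, and the paths differ by name: endo, ending in `c1coc([C@@H:8]2[CH2:6][C:4]3=[C:9](CCC3)[CH2:3][S:2]2)n1`, and exo, ending in `c1coc([C@H:8]2[CH2:6][C:4]3=[C:9](CCC3)[CH2:3][S:2]2)n1`. These two drawings are mirror images, but the configuration drawn at C8 is arbitrary: each path gives both enantiomers. A sceptic stops here and separates what the drawing settles from what is open.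

Any talk of progress needs its terms defined: bond orders are Wiberg bond orders in the IAO basis and charges are IAO charges, at B3LYP-D3(BJ)/def2-SVP. With that in hand, the open questions can be put. Where along its path does each transition state stand? Do the two new bonds form evenly? How high is each barrier? Does any gap between the barriers name one path? And what differs between the two transition states?

Position on the path comes first: the transition state is early in both paths. Next, the two new bonds of the endo path: at the endo transition state, C3-S2 and C6-C8 are about equally far along.

Now the height of the barriers, which needs a stated convention: energies are given in electronic energy at ωB97M-V/def2-TZVP//B3LYP-D3(BJ)/def2-SVP in the gas phase and a barrier is counted from the separated molecules, unless something else is named. Each path has its barrier, and the calculation sets the two side by side: the barrier in electronic energy above the separated molecules at ωB97M-V/def2-TZVP//B3LYP-D3(BJ)/def2-SVP in the gas phase on the exo path, 2.6 kcal/mol, and that on the endo path, 2.1 kcal/mol, are about the same. Is the gap between them enough to tell the paths apart? The barrier in electronic energy above the separated molecules at ωB97M-V/def2-TZVP//B3LYP-D3(BJ)/def2-SVP in the gas phase of the endo path and that of the exo path lie 0.5 kcal/mol apart, which counts as about the same. The endo path and the exo path lie too close to name a winner.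

The far end of the path deserves the same scrutiny. What of the products? The reaction energy in electronic energy between the separate, relaxed molecules of the two sides at ωB97M-V/def2-TZVP//B3LYP-D3(BJ)/def2-SVP in the gas phase on the exo path, -47.0 kcal/mol, and that on the endo path, -46.9 kcal/mol, are about the same. Between enantiomers, that small gap can only come from the conformers computed.

What, then, do the two transition states share? The two paths are about the same in the mean share of their change in bond order that the two forming bonds have made, the charge on C6 and the charge on C3, all at the transition state. What remains to separate them? One measure is how evenly the two new bonds form: the synchronicity at the endo transition state, 0.94, is larger than that at the exo transition state, 0.81. A second is the charge on the sulfur of the ring: the charge on S2 at the exo transition state, 0.00 e, is more positive than that at the endo transition state, -0.04 e. And on C8, the atom bonded to S2? The calculation places -0.26 e on C8 at the endo transition state and -0.28 e on C8 at the exo transition state.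

A final question: do the barriers look alike on a second reckoning? The barrier in electronic energy above the separated molecules at B3LYP-D3(BJ)/def2-SVP in the gas phase on the exo path, -2.8 kcal/mol, and that on the endo path, -3.6 kcal/mol, are about the same.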